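Start with the groups in `Clc1cccc(/[CH:4]=[S+:3]/[O-:1])c1.C[C:2]#[C:6]C=O>>C[C:2]1=[C:6](C=O)[O:1][S:3][C@H:4]1c1cccc(Cl)c1`: C4 of the sulfine carries one hydrogen and a benzene ring with chlorine meta to the point of attachment, while the alkyne has a methyl group on C2 and an aldehyde group on C6. As drawn, from left to right, this step is a 1,3-dipolar cycloaddition of a sulfine (a thiocarbonyl oxide) to an alkyne. This sulfine has two forms, and this step starts from the one with the larger group on carbon across from the oxygen; its barrier and reaction energy count from that form alone. The sulfine is a chain of three atoms, C4, S3 and O1, with C4-S3 drawn double, a formal plus charge on S3 and a formal minus charge on O1. The alkyne is a chain of four carbons that ends in the aldehyde, with the triple bond C2-C6 in the middle. Neither end of that triple bond carries hydrogen. Two bonds form. C4-C2 joins the sulfine carbon to the alkyne carbon bearing the methyl group, and O1-C6 joins the sulfine oxygen to the alkyne carbon bearing the aldehyde group. C4-S3 drops to a single bond, and C2-C6 drops to a double bond. The product `C[C:2]1=[C:6](C=O)[O:1][S:3][C@H:4]1c1cccc(Cl)c1` is a ring of five atoms, in the order C4, S3, O1, C6, C2. In it, S3 and O1 carry no formal charge. C4 now bears four different groups, namely hydrogen, the chlorinated benzene ring, S3 and C2, and it is drawn as one of its two mirror forms. Every barrier here is an electronic energy at B3LYP-D3(BJ)/def2-SVP; every barrier is taken from the separated molecules; the structures are the gas-phase ones throughout, and a solvent model is laid on them in single-point calculations. From the gas phase to a conductor-like polarizable continuum model of toluene this step's barrier goes from 8.4 kcal/mol to 9.7 kcal/mol; that makes a shift of +1.3 kcal/mol. With 695 steps of this class counted, this change of medium moves the barrier by +1.7 kcal/mol in the median; +0.9 kcal/mol to +2.3 kcal/mol covers eight of ten steps; this step belongs to those counted and lies within that span. Should a further step of the class come up, add 1.7 kcal/mol to the value in the gas phase, and the result estimates that step's barrier in the conductor-like model of toluene; the margin on that is 0.8 kcal/mol, the span's greatest distance from the median; such a margin leaves the continuum model's own error aside. Taking this step as the case, 8.4 kcal/mol plus 1.7 kcal/mol is 10.1 kcal/mol, and the calculation in the conductor-like model of toluene has 9.7 kcal/mol, and that leaves 0.4 kcal/mol, inside the margin; had nothing been added, 1.3 kcal/mol would lie between the two. A basis as small as def2-SVP describes oxidised sulfur poorly. B3LYP-D3(BJ)/def2-SVP puts this step's gas-phase barrier too low: on the same geometries ωB97M-V/def2-TZVP gives 18.1 kcal/mol.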